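`C[C:10](c1c(F)c(F)c(F)c(F)c1F)=[CH2:6].C[C:7](=[O:4])[O:9][OH:5]>>C[C@:10]1(c2c(F)c(F)c(F)c(F)c2F)[CH2:6][O:5]1.C[C:7]([OH:4])=[O:9]`

`C[C:10](C(F)F)=[CH2:6].C[C:7](=[O:4])[O:9][OH:5]>>C[C@@:10]1(C(F)F)[CH2:6][O:5]1.C[C:7]([OH:4])=[O:9]`

The two reactions drawn here belong to one class: read from left to right, each is an epoxidation of an alkene by a peracid (the Prilezhaev reaction).

The single change between the two drawings sits on C10 of the alkene: the pentafluorophenyl member has a pentafluorophenyl ring there, a benzene ring with fluorine on its five free carbons, and the difluoromethyl member has a difluoromethyl group, one carbon with two fluorines and a hydrogen. The rest of the alkene is common to both members: C10 also bears a methyl group and is double-bonded to C6, a methylene end. The oxidant is common too, peracetic acid: C7 carries a methyl group, the carbonyl oxygen O4 and the peroxide chain running from O9 through O5 to H5. In both members C6-O5 and C10-O5 form, O5-O9 and O5-H5 break, and H5-O4 forms. C6-C10 drops to a single bond. On the acid side, C7-O4 drops to a single bond and O9-C7 rises to a double bond. The changed group is bonded directly to C10, an atom that gains a bond to O5, and none of the group's own bonds is drawn as changing. Each member gives acetic acid and an epoxide. The epoxide is a three-membered ring of two carbons and one oxygen. Its ring carbon C10 keeps the methyl group and the varied group, and C6 is a ring methylene.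

Gaps of 1.0 kcal/mol or less are left uncalled; both members' barriers are counted from the separated molecules; the numbers compared are electronic energies in the gas phase; both levels use one set of geometries, optimised at B3LYP-D3(BJ)/def2-SVP. The pentafluorophenyl member's barrier stands at 12.5 kcal/mol and the difluoromethyl member's at 14.2 kcal/mol at B3LYP-D3(BJ)/def2-SVP: the pentafluorophenyl member has the lower barrier, by 1.7 kcal/mol. At ωB97M-V/def2-TZVP, the pentafluorophenyl member has a barrier of 24.5 kcal/mol and the difluoromethyl member one of 25.8 kcal/mol, a gap of 1.3 kcal/mol with the pentafluorophenyl member as the lower. From B3LYP-D3(BJ)/def2-SVP to ωB97M-V/def2-TZVP the pentafluorophenyl member's barrier moves by +12.0 kcal/mol and the difluoromethyl member's by +11.6 kcal/mol: the gap (the difluoromethyl member's barrier less the pentafluorophenyl member's) goes from +1.7 kcal/mol to +1.3 kcal/mol and so moves by 0.4 kcal/mol. With 474 pairs of 397 reactions of this class counted, a barrier's move has a median size of 11.5 kcal/mol, a gap's move one of 0.7 kcal/mol, and eight of ten gaps move by no more than 1.3 kcal/mol; the order that is called at B3LYP-D3(BJ)/def2-SVP, in 354 pairs, stands at ωB97M-V/def2-TZVP in 334, is turned round in 2 and is too close to call in 18; the class's count takes in this pair too. With a further pair of the class in view, carry the gap over from B3LYP-D3(BJ)/def2-SVP to ωB97M-V/def2-TZVP unchanged and allow 1.3 kcal/mol, which covers eight cases of ten; the barriers themselves move at least twice as far: 11.5 kcal/mol in the median against 0.7 kcal/mol; how true either level is lies outside these numbers. The gap of this pair moves by 0.4 kcal/mol, which lies within the 1.3 kcal/mol that covers eight cases of ten; and the order stands: the lower barrier is the pentafluorophenyl member's at B3LYP-D3(BJ)/def2-SVP and at ωB97M-V/def2-TZVP.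

How often such an estimate holds was counted on some computed cases of the class; for further cases it may hold less often.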